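At the reactant end of the path, before any bond has started to change, which molecules are present? There are two: methanol, `CO`, and an aldehyde, `COc1ccccc1CC=O`. The whole change as drawn, with its reacting atoms labelled, is `[CH3:6][OH:5].COc1ccccc1C[CH:7]=[O:1]>>[CH2:6]=[O:5].COc1ccccc1C[CH2:7][OH:1]`. The step drawn here, read from left to right, is an uncatalysed transfer of two hydrogens from an alcohol to a carbonyl group.

Which atoms of methanol take part? In `[CH3:6][OH:5]`, C6 carries O5 and three hydrogens, and O5 carries H5. Of the three hydrogens on C6, only one, here called H6, moves; the other two stay on C6 in the drawn product. Nothing but these hydrogens and O5 sits on C6, and nothing but C6 and H5 sits on O5.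

Which atoms of the aldehyde take part? In `COc1ccccc1C[CH:7]=[O:1]`, C7 is the carbonyl carbon, doubly bonded to O1. It bears one hydrogen, and its remaining neighbour is a methylene group. That methylene group stands on a benzene ring, and the adjacent ring carbon carries a methoxy group. O1 bears no other group.

Which bonds are lost? Both lie in methanol: H6-C6 breaks and O5-H5 breaks.

Which bonds are new? Both lie in the aldehyde's part of the product: H6-C7 forms and H5-O1 forms. H6 thus passes from carbon to carbon, and H5 passes from oxygen to oxygen.

What becomes of the two carbon-oxygen bonds? In the same step, C6-O5 rises to a double bond and C7-O1 drops to a single bond. The count for the step is two bonds formed, two broken and two changed in order.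

What stands at the product end? Methanol has become formaldehyde, `[CH2:6]=[O:5]`. The aldehyde has become an alcohol, `COc1ccccc1C[CH2:7][OH:1]`, in which C7 carries two hydrogens, one of them the former H6, and O1 is a hydroxyl oxygen carrying the former H5. The methylene group, the benzene ring and the methoxy group are drawn alike on both sides.

One saddle point lies between these two ends, and a path was followed from it down to both. Where along that path does it stand, and where does this step stand among its like?

At B3LYP-D3(BJ)/def2-SVP in the gas phase: electronic energies, counted from the complex of the two partners; a bond's progress is the share made of its change in Wiberg bond order between the path's two ends. The step has a barrier of 33.6 kcal/mol and a reaction energy of +8.4 kcal/mol. The saddle point in numbers: H6-C7 1.34 Å (bond order 0.46), H5-O1 1.18 Å (bond order 0.45), H6-C6 1.34 Å (bond order 0.47) and O5-H5 1.21 Å (bond order 0.42).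

The 93 steps of its class, computed alike, have a median of 51% for how far the four forming and breaking bonds have come at the saddle point, and eight of ten lie between 48% and 53%; here it is 51% on the mean: this step lies inside that span. Of these steps the half with a reaction energy of +5.8 kcal/mol or under has its saddle points at a median of 50%, the other half at 52%: in this class the bonds have come less far at the saddle points of the less uphill steps; this step is of the more uphill half. Three classes computed alike, in the order of their median reaction energies, each with that median and with the median of how far the bonds have come at its saddle points: a Curtius rearrangement, 222 steps: -47.6 kcal/mol, 34%; an uncatalysed four-centre hydrosilylation of carbon dioxide, 39 steps: -12.1 kcal/mol, 49%; this step's class, 93 steps: +5.8 kcal/mol, 51%. Eight of ten or more of the steps of this step's class keep within 3 points of its median; allow for as much on a next step of the class; less far the less uphill that next step is. At the more reliable ωB97M-V/def2-TZVP the median reaction energy for the Curtius rearrangement would be about -56 kcal/mol in place of -47.6 kcal/mol.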